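I start with what is drawn. The reactant is `C=[C:4]1[O:7][C:5](N)=[C:6]1C`, a ring of four atoms: C4, O7, C5 and C6. C4 carries a methylene group outside the ring. C5 carries an amino group. C6 carries a methyl group. The product is `C=[C:4]=[C:6](C)[C:5](N)=[O:7]`, an open chain.

Now the bonds. C4-O7 breaks, and that opens the ring. C4-C6 rises to a double bond. C5-C6 drops to a single bond. C5-O7 rises to a double bond. The methylene carbon, C4 and C6 then form a chain of two double bonds, and C5 ends up with a doubly bonded oxygen and the amino group.

What would one expect from this alone? The forecaster reasoned that four electrons move around the ring in a single pericyclic opening, so the path should have no intermediate. It reasoned that the opening should release much energy, since a carbon-oxygen single bond would be traded for a carbonyl next to the amino group. The forecaster thought that the amino group would also help the transition state by pushing electron density toward O7. From this it expected a transition state close to the reactant. It expected the same help to keep the barrier below that of a plain ring of this type.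

Now I walk the path. I need conventions. On energies: unless something else is named, an energy here is an electronic energy at B3LYP-D3(BJ)/def2-SVP in the gas phase, and a barrier is counted from the minimum at the reactant end of the path. On bonding: bond orders are Wiberg bond orders in the IAO basis.

I watch the breaking bond, C4-O7. The calculation gives a point on the way up: 25% into the stretch of the path in which the bonds change, the electronic energy at B3LYP-D3(BJ)/def2-SVP in the gas phase stands at 11.8 kcal/mol above the minimum at the reactant end of the path; C4-O7 is 1.70 Å long (bond order 0.74).

Where does the top lie? By the calculation, the transition state comes at 50% of the stretch of the path in which the bonds change. On that question of position, the blind forecast that the transition state would be early does not hold: judged by how far the bond changes have come, the transition state is central.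

How high is the top? The calculation gives a barrier of 17.3 kcal/mol in electronic energy above the minimum at the reactant end of the path at B3LYP-D3(BJ)/def2-SVP in the gas phase. With the second method on the same geometry it gives a barrier of 19.5 kcal/mol in electronic energy above the minimum at the reactant end of the path at ωB97M-V/def2-TZVP//B3LYP-D3(BJ)/def2-SVP in the gas phase. On the height, the blind forecast of 22.0 kcal/mol for the barrier in electronic energy above the minimum at the reactant end of the path at B3LYP-D3(BJ)/def2-SVP in the gas phase came out 4.7 kcal/mol too high.

Next I look beyond the top, again at the ring oxygen and C4. There the calculation gives this: 75% into the stretch of the path in which the bonds change, the electronic energy at B3LYP-D3(BJ)/def2-SVP in the gas phase stands at 10.6 kcal/mol above the minimum at the reactant end of the path; C4-O7 is 2.05 Å long (bond order 0.21).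

One question is left. Does the path pause anywhere between the ends? On the shape of the path, the blind forecast that the path would run in one stage holds: the path runs in one stage.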